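Two bonds have to be made in `CCC[c:3]1[n:8][n:5][cH:6][n:4][n:7]1.[CH:9]#[CH:11]>>CCC[C@:3]12[N:8]=[N:5][C@H:6]([N:4]=[N:7]1)[CH:11]=[CH:9]2`: C3-C9 and C6-C11. C3 carries the propyl chain, C6 carries a hydrogen, and C9 and C11 are the two ends of the alkyne. The ring of the azine has six atoms. Reading the drawing around that ring, C3-N7, C3-N8, N4-C6 and N5-C6 each drops to a single bond, while N7-N4 and N8-N5 each rises to a double bond. C9-C11 drops to a double bond. In the drawing no bond breaks outright: every ring atom stays joined to its neighbours, and C9 and C11 end up as a bridge between C3 and C6.

As drawn, from left to right, this step is a Diels-Alder reaction of an azine with an alkyne.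

When one of us writes "the barrier" on the board, which number do we mean? How far apart do the kinds of energy put one and the same saddle point? And how far apart do the levels of theory put it on one and the same geometry?

Let us fix our ground before any number. What follows is electronic energy at ωB97M-V/def2-TZVP on geometries from B3LYP-D3(BJ)/def2-SVP in the gas phase, with each barrier counted from the separated molecules, wherever nothing else is named. In the calculation, the saddle point of our step carries a barrier of 17.9 kcal/mol at ωB97M-V/def2-TZVP//B3LYP-D3(BJ)/def2-SVP in the gas phase, in electronic energy, above the separated molecules. That is the bare electronic energy, and we now walk from it through the other kinds of energy in turn.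

Zero-point energy is the next stop, and the step shows a barrier of 19.2 kcal/mol at ωB97M-V/def2-TZVP//B3LYP-D3(BJ)/def2-SVP in the gas phase, in electronic energy with zero-point energy, above the separated molecules. Going from electronic energy to electronic energy with zero-point energy at B3LYP-D3(BJ)/def2-SVP in the gas phase raises the barrier, counted from the separated molecules, by 1.3 kcal/mol.

Now enthalpy. The enthalpy of activation is the enthalpy of the saddle point minus that of the reactants, with the zero-point and thermal terms included on both sides. Our step has a barrier of 18.0 kcal/mol at ωB97M-V/def2-TZVP//B3LYP-D3(BJ)/def2-SVP in the gas phase, in enthalpy, above the separated molecules. Going from electronic energy to enthalpy at B3LYP-D3(BJ)/def2-SVP in the gas phase moves the barrier, counted from the separated molecules, by 0.1 kcal/mol: the two values count as about the same.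

Free energy comes next, and here the step carries a barrier of 30.6 kcal/mol at ωB97M-V/def2-TZVP//B3LYP-D3(BJ)/def2-SVP in the gas phase, in free energy (harmonic, 1 atm), above the separated molecules. Going from electronic energy to free energy (harmonic, 1 atm) at B3LYP-D3(BJ)/def2-SVP in the gas phase raises the barrier, counted from the separated molecules, by 12.7 kcal/mol.

Swap the treatment of the low modes and we write down a barrier of 30.2 kcal/mol at ωB97M-V/def2-TZVP//B3LYP-D3(BJ)/def2-SVP in the gas phase, in free energy (low modes after Grimme, 1 atm), above the separated molecules. Going from electronic energy to free energy (low modes after Grimme, 1 atm) at B3LYP-D3(BJ)/def2-SVP in the gas phase raises the barrier, counted from the separated molecules, by 12.3 kcal/mol.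

Then comes the standard state. With the harmonic modes, the step has a barrier of 28.7 kcal/mol at ωB97M-V/def2-TZVP//B3LYP-D3(BJ)/def2-SVP in the gas phase, in free energy (harmonic, 1 M), above the separated molecules. Going from electronic energy to free energy (harmonic, 1 M) at B3LYP-D3(BJ)/def2-SVP in the gas phase raises the barrier, counted from the separated molecules, by 10.8 kcal/mol. With the low modes after Grimme as well, we arrive at a barrier of 28.3 kcal/mol at ωB97M-V/def2-TZVP//B3LYP-D3(BJ)/def2-SVP in the gas phase, in free energy (low modes after Grimme, 1 M), above the separated molecules. Going from electronic energy to free energy (low modes after Grimme, 1 M) at B3LYP-D3(BJ)/def2-SVP in the gas phase raises the barrier, counted from the separated molecules, by 10.4 kcal/mol.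

All of those numbers belong to one saddle point. Now we hold the geometries still and exchange the level of theory. The barrier in electronic energy above the separated molecules in the gas phase, always with the saddle point and the minima on both sides as optimised at B3LYP-D3(BJ)/def2-SVP, comes to 13.8 kcal/mol at B3LYP-D3(BJ)/def2-SVP, 12.2 kcal/mol at B3LYP-D3(BJ)/6-31G(d), 16.2 kcal/mol at M06-2X/6-311+G(d,p), 10.5 kcal/mol at PBE0-D3(BJ)/def2-SVP and 17.9 kcal/mol at ωB97M-V/def2-TZVP.

Next we take the shifts one by one, each against the level that produced the geometries. Going from B3LYP-D3(BJ)/def2-SVP to B3LYP-D3(BJ)/6-31G(d)//B3LYP-D3(BJ)/def2-SVP, in electronic energy in the gas phase, lowers the barrier, counted from the separated molecules, by 1.6 kcal/mol. Going from B3LYP-D3(BJ)/def2-SVP to M06-2X/6-311+G(d,p)//B3LYP-D3(BJ)/def2-SVP, in electronic energy in the gas phase, raises the barrier, counted from the separated molecules, by 2.4 kcal/mol. Going from B3LYP-D3(BJ)/def2-SVP to PBE0-D3(BJ)/def2-SVP//B3LYP-D3(BJ)/def2-SVP, in electronic energy in the gas phase, lowers the barrier, counted from the separated molecules, by 3.3 kcal/mol.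

Where does the step lead? The path ends with a reaction energy of -36.3 kcal/mol at B3LYP-D3(BJ)/def2-SVP in the gas phase, in electronic energy, between the minima at the two ends of the path. Our step also has a reaction energy of -35.6 kcal/mol at ωB97M-V/def2-TZVP//B3LYP-D3(BJ)/def2-SVP in the gas phase, in electronic energy, between the minima at the two ends of the path.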